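`COC(OC)/[C:7](C)=[S+:8]/[O-:6].FC(F)(F)[C:3]#[C:9]C(F)(F)F>>COC(OC)[C@:7]1(C)[S:8][O:6][C:9](C(F)(F)F)=[C:3]1C(F)(F)F`

`CC(C)/[C:7](C)=[S+:8]/[O-:6].FC(F)(F)[C:3]#[C:9]C(F)(F)F>>CC(C)[C@:7]1(C)[S:8][O:6][C:9](C(F)(F)F)=[C:3]1C(F)(F)F`

Taken from left to right as drawn, the one reaction is a 1,3-dipolar cycloaddition of a sulfine (a thiocarbonyl oxide) to an alkyne and so is the other.

The single change: a dimethoxymethyl group in the dimethoxymethyl member, an isopropyl group in the isopropyl member. The first is a carbon bearing two methoxy groups and a hydrogen; the second is a carbon bearing two methyl groups and a hydrogen.

Left-hand side, both members: two molecules. One is the sulfine, with C7 doubly bonded to S8 and S8 bonded to O6. The formal plus charge is on S8, the formal minus charge on O6, and C7 carries a methyl group beside the varied group. The other is the alkyne, with C3 and C9 joined by a triple bond and a trifluoromethyl group on each.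

Right-hand side, both members: one molecule, a ring of five atoms running C7, S8, O6, C9, C3 and back to C7.

New on the right are two bonds, C7-C3 and O6-C9. C7-S8 drops to a single bond. C3-C9 is drawn as a double bond in the ring, where the left-hand side has a triple bond. The formal charges on S8 and O6 are gone.

The varied group sits directly on C7, an atom whose bonds change: on the left-hand side C7 is one end of the C7-S8 double bond, and on the right-hand side it is a ring atom bonded to S8 and C3.

Either member's reaction energy is a difference between the separate, relaxed molecules of the two sides: right-hand side less left-hand side; what is compared throughout is the electronic reaction energy in the gas phase; the same structures, those optimised at B3LYP-D3(BJ)/def2-SVP, are used at both levels; a difference of 1.0 kcal/mol or less is too close to call; above that, the lower reaction energy is the more negative or less positive one.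

Taken at B3LYP-D3(BJ)/def2-SVP, the reaction energy is -69.9 kcal/mol in the dimethoxymethyl member's case and -67.4 kcal/mol in the isopropyl member's: the dimethoxymethyl member is lower in reaction energy by 2.5 kcal/mol.

The dimethoxymethyl member has a reaction energy of -47.1 kcal/mol at B3LYP-D3(BJ)/def2-TZVP, the isopropyl member one of -45.0 kcal/mol; the dimethoxymethyl member's reaction energy is the lower of the two, by 2.1 kcal/mol.

The difference, the isopropyl member's reaction energy less the dimethoxymethyl member's, is itself a reaction energy: that of a formal exchange, the isopropyl member's reaction run forwards and the dimethoxymethyl member's run backwards.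

The dimethoxymethyl member's reaction energy shifts by +22.8 kcal/mol between B3LYP-D3(BJ)/def2-SVP and B3LYP-D3(BJ)/def2-TZVP; the isopropyl member's shifts by +22.4 kcal/mol; with its sign, the difference is +2.5 kcal/mol before and +2.1 kcal/mol after the change, 0.4 kcal/mol apart.

For this class the count runs over 566 pairs, which draw on 461 reactions: a reaction energy shifts by 18.9 kcal/mol in the median, a difference by 0.6 kcal/mol (sizes only); eight in ten differences change by 1.3 kcal/mol at most; a lower member is named at B3LYP-D3(BJ)/def2-SVP in 435 pairs; at B3LYP-D3(BJ)/def2-TZVP that member stays lower in 389, gives way in none, and the call is too close in 46; that count includes this pair.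

If the pair is a new one of this class, the difference at B3LYP-D3(BJ)/def2-SVP is kept as the estimate at B3LYP-D3(BJ)/def2-TZVP, with 1.3 kcal/mol either way covering eight cases out of ten; the lower member stays the lower in 389 of 435 pairs that can be ranked; for a single reaction energy the median shift is 18.9 kcal/mol, two times the difference's 0.6 kcal/mol or more; whether either level is right in itself, these counts do not say.

For this pair the rule is off by 0.4 kcal/mol, a miss within the 1.3 kcal/mol that covers eight pairs in ten; and the dimethoxymethyl member keeps the lower reaction energy from B3LYP-D3(BJ)/def2-SVP to B3LYP-D3(BJ)/def2-TZVP.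

How often such an estimate holds was counted on some computed cases of the class; for further cases it may hold less often.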